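Start with what is drawn. The diene `[CH2:2]=[CH:6]/[CH:1]=[CH:8]/C(F)(F)F` carries a trifluoromethyl group on C8, one end of its four-carbon chain; the other end, C2, is a plain methylene end. In the anhydride `O=C1[CH:7]=[CH:3]C(=O)O1` the two alkene carbons C3 and C7 each sit next to a carbonyl group of a five-membered ring. C2-C7 forms and C8-C3 forms, while C6-C1 rises to a double bond and C2-C6, C1-C8 and C3-C7 drop to single bonds. The reacting atoms make a ring of six atoms at the endo transition state, and the product is `O=C1OC(=O)[C@H]2CC=C[C@@H](C(F)(F)F)[C@@H]12`.

The forecaster reasoned that the trifluoromethyl group pulls electrons out of the diene and that this would spoil the match with a dienophile that is itself short of electrons. It also expected a small cost for turning the diene into the shape that can react, and it thought that the group on C8 would get in the way of the incoming anhydride. The barrier should therefore lie above that of the unsubstituted diene with the same partner. For the reaction energy, the forecaster argued that trading two pi bonds for two sigma bonds should release a good deal of energy, and that the substituent and the fused rings would take a little of it back.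

One convention before the energies: unless something else is named, an energy here is an electronic energy at ωB97M-V/def2-TZVP on geometries from B3LYP-D3(BJ)/def2-SVP in the gas phase, and a barrier is counted from the separated molecules. For the climb to the saddle point the calculation gives a barrier of 15.4 kcal/mol in electronic energy above the separated molecules at ωB97M-V/def2-TZVP//B3LYP-D3(BJ)/def2-SVP in the gas phase. The blind forecast of 24.0 kcal/mol for the barrier in electronic energy above the separated molecules at ωB97M-V/def2-TZVP//B3LYP-D3(BJ)/def2-SVP in the gas phase came out 8.6 kcal/mol too high. Across the whole step the computed result is a -43.9 kcal/mol reaction energy in electronic energy between the separate, relaxed molecules of the two sides at ωB97M-V/def2-TZVP//B3LYP-D3(BJ)/def2-SVP in the gas phase. On that quantity, the blind forecast of -33.0 kcal/mol for the reaction energy in electronic energy between the separate, relaxed molecules of the two sides at ωB97M-V/def2-TZVP//B3LYP-D3(BJ)/def2-SVP in the gas phase came out 10.9 kcal/mol too high.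

That barrier is only one way of quoting this saddle point. Next in the kinds of energy comes zero-point energy: going from electronic energy to electronic energy with zero-point energy at B3LYP-D3(BJ)/def2-SVP in the gas phase raises the barrier, counted from the separated molecules, by 1.7 kcal/mol. For the enthalpy, going from electronic energy to enthalpy at B3LYP-D3(BJ)/def2-SVP in the gas phase moves the barrier, counted from the separated molecules, by 0.9 kcal/mol, which counts as about the same. Free energy is another matter: going from electronic energy to free energy (harmonic, 1 atm) at B3LYP-D3(BJ)/def2-SVP in the gas phase raises the barrier, counted from the separated molecules, by 15.4 kcal/mol. The treatment of low modes after Grimme gives each vibration an entropy between that of a harmonic oscillator and that of a free rotor, closer to the rotor the softer the vibration, and leaves zero-point energy and enthalpy harmonic. Handled this way, the same saddle point has a barrier of 31.2 kcal/mol in free energy (low modes after Grimme, 1 atm) above the separated molecules at ωB97M-V/def2-TZVP//B3LYP-D3(BJ)/def2-SVP in the gas phase. With the other standard state it becomes a barrier of 29.3 kcal/mol in free energy (low modes after Grimme, 1 M) above the separated molecules at ωB97M-V/def2-TZVP//B3LYP-D3(BJ)/def2-SVP in the gas phase.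

Then there is the question of where the count starts. The two molecules can first settle into a complex, and from there the calculation finds a barrier of 17.8 kcal/mol in electronic energy above the complex of the two partners at ωB97M-V/def2-TZVP//B3LYP-D3(BJ)/def2-SVP in the gas phase.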